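`c1ccc([C@@H]2CC/[C:4](=[O+:7]/[O-:1])[CH2:6]C2)cc1`

A: The drawn reactant is a six-membered ring with a phenyl group on one ring carbon. On C4 sits a chain of two oxygens: O7 is bound to C4 and carries the formal positive charge, and O1 is bound to O7 and carries the formal negative charge. Next to C4 stands the ring carbon C6, which bears H6. The step as drawn is `c1ccc([C@@H]2CC/[C:4](=[O+:7]/[O-:1])[CH2:6]C2)cc1>>c1ccc([C@@H]2CC[C:4]([O:7][OH:1])=[CH:6]C2)cc1`.

B: Which bonds have to change?

A: H6-C6 breaks and H6-O1 forms. In the drawn product, C6-C4 rises to a double bond and C4-O7 drops to a single bond.

As drawn, from left to right, this step is a 1,4-shift of a hydrogen from the syn alkyl group of a carbonyl oxide to its end oxygen.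

B: Does the phenyl group take part in any of this?

A: As drawn, the phenyl group and its ring carbon keep all their bonds. The open questions concern H6, which passes from C6 to O1.

B: How long are the two bonds to H6 at the saddle point?

A: The optimised structure has H6-O1 at 1.40 Å and H6-C6 at 1.33 Å at the transition state. For comparison, the two ends of the path offer H6-C6 at 1.11 Å at the reactant end of the path and H6-O1 at 0.97 Å at the product end of the path. The charges are IAO charges and the bond orders are of Wiberg's kind, in the IAO basis, at B3LYP-D3(BJ)/def2-SVP. Around H6, the calculation has H6-O1 with a bond order of 0.35 at the transition state and H6-C6 with a bond order of 0.51. In terms of progress, H6-O1 has made 40% of its change in bond order, and H6-C6 has made 44% of its change in bond order.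

B: Is one of these two bonds further along than the other?

A: At the transition state, H6-C6 and H6-O1 are about equally far along.

B: And the two bonds of the ring carbons and the oxygen chain?

A: That part of the structure carries C6-C4 with a bond order of 1.31 at the transition state and C4-O7 with a bond order of 1.32.

B: Where does this saddle point lie between reactant and product, and does anything interrupt the path?

A: The saddle point is central, and the path has a single stage.

B: What charge does the travelling hydrogen carry?

A: Its charges are H6 with a charge of 0.15 e at the reactant end of the path and H6 with a charge of 0.24 e at the transition state.

B: How high is the climb?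

A: Here the level is ωB97M-V/def2-TZVP//B3LYP-D3(BJ)/def2-SVP in the gas phase, energies are told in free energy (low modes after Grimme, 1 M) and a barrier is measured from the minimum at the reactant end of the path, save where something else is named. The climb comes out as a barrier of 12.5 kcal/mol in free energy (low modes after Grimme, 1 M) above the minimum at the reactant end of the path at ωB97M-V/def2-TZVP//B3LYP-D3(BJ)/def2-SVP in the gas phase.

B: And where does the step end?

A: The path closes with a -21.1 kcal/mol reaction energy in free energy (low modes after Grimme, 1 M) between the minima at the two ends of the path at ωB97M-V/def2-TZVP//B3LYP-D3(BJ)/def2-SVP in the gas phase.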